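`[CH2:4]=[N+:2]=[N-:9].C[C:5]([N+](=O)[O-])=[CH2:1]>>C[C@@:5]1([N+](=O)[O-])[N:9]=[N:2][CH2:4][CH2:1]1`

`[CH2:4]=[N+:2]=[N-:9].CC(=O)N(C)[C:5](C)=[CH2:1]>>CC(=O)N(C)[C@@:5]1(C)[N:9]=[N:2][CH2:4][CH2:1]1`

The pair shown is made of two reactions of a single class: from left to right as drawn, a 1,3-dipolar cycloaddition of a diazo compound to an alkene each time.

Same in both: the left-hand side holds diazomethane, with C4 as its carbon and N2 and N9 as its chain of nitrogens, plus an alkene with C1 as its methylene end and C5 as its substituted carbon, which also bears a methyl group. Same on the right-hand side: one molecule, a five-membered ring running C5, N9, N2, C4, C1 and back to C5. Two bonds are new on the right: C4-C1 and N9-C5, and these close the ring. C1-C5 drops to a single bond, and C4-N2 drops to a single bond too. Nothing breaks outright, and the formal charges on N2 and N9 are gone. The one change between the members is the group on C5: the nitro member has a nitro group there, the acetyl(methyl)amino member an acetyl(methyl)amino group, bonded through its nitrogen. Either way the group stands directly on an atom whose bonds change. On the left, that atom is a doubly bonded alkene carbon; on the right, it is the ring carbon holding the new N9-C5 bond, with N9 and C1 as neighbours.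

The structures of reactants and products were optimised once, at B3LYP-D3(BJ)/def2-SVP, and their harmonic frequencies come from that level too; a reaction energy is, for both members, the difference between the separate, relaxed molecules of the two sides, left-hand side subtracted from right-hand side; the level B3LYP-D3(BJ)/def2-SVP and the gas phase are common to the four reaction energies; reaction energies are ranked with their signs, the more negative being the lower, and not ranked at 1.0 kcal/mol or less apart; the zero-point-corrected energy of a molecule is its electronic energy together with what its harmonic vibrations hold at absolute zero.

In electronic energy, -33.6 kcal/mol is computed as the reaction energy of the nitro member, -31.8 kcal/mol as that of the acetyl(methyl)amino member; the nitro member's reaction energy is the lower of the two, by 1.8 kcal/mol.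

The nitro member has a reaction energy of -28.2 kcal/mol in the zero-point-corrected energy, the acetyl(methyl)amino member one of -25.7 kcal/mol, so that the nitro member lies 2.5 kcal/mol lower.

Subtracting the nitro member's reaction energy from the acetyl(methyl)amino member's gives the energy of a formal exchange: the acetyl(methyl)amino member's reaction forwards, the nitro member's backwards.

As the kind of energy changes, the nitro member's reaction energy shifts by +5.4 kcal/mol, the acetyl(methyl)amino member's by +6.1 kcal/mol; that takes the difference from +1.8 kcal/mol to +2.5 kcal/mol: a change of 0.7 kcal/mol.

The count for this class covers 132 pairs built from 150 reactions: the median shift of a reaction energy is 5.4 kcal/mol in size, the median change of a difference 0.2 kcal/mol; eight in ten differences change by 0.4 kcal/mol or less; a lower member can be named in electronic energy in 92 pairs: in the zero-point-corrected energy the same member is lower in 87, the other in none, and the call is too close in 5; that count includes this pair.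

For one more pair from the class, take the difference in the zero-point-corrected energy to be its value in electronic energy: within 0.4 kcal/mol of that value eight times out of ten; the ranking is kept in 87 of 92 ranked pairs; one reaction energy alone shifts by 5.4 kcal/mol in the median, at least double the 0.2 kcal/mol of a difference; agreement between the two settings is counted; the accuracy of the harmonic treatment is a separate matter.

This pair: a change of 0.7 kcal/mol in the difference, outside the 0.4 kcal/mol that covers eight pairs in ten; the nitro member stays the lower member, in electronic energy and in the zero-point-corrected energy.

How often such an estimate holds was counted on some computed cases of the class; for further cases it may hold less often.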